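`FC(F)(F)[C:1]#[N+:6][S-:9].C[C:5](c1ncco1)=[O:8]>>C[C@:5]1(c2ncco2)[S:9][N:6]=[C:1](C(F)(F)F)[O:8]1`

`[CH:1]#[N+:6][S-:9].C[C:5](c1ncco1)=[O:8]>>C[C@:5]1(c2ncco2)[S:9][N:6]=[CH:1][O:8]1`

Taken from left to right as drawn, the one reaction is a 1,3-dipolar cycloaddition of a nitrile sulfide to a carbonyl group and so is the other.

Both left-hand sides hold the same ketone, with a methyl group and an oxazole ring on the carbonyl carbon C5 and the oxygen O8 double-bonded to C5. Beside the ketone stands a nitrile sulfide, the chain C1, N6, S9, drawn with a triple bond C1-N6, a positive formal charge on N6 and a negative formal charge on S9. The right-hand side of each reaction is one molecule, built on a five-membered ring of C1, N6, S9, C5 and O8. Two new bonds stand there: C1-O8 and S9-C5. C1-N6, triple on the left-hand side, drops to a double bond, and O8-C5 drops to a single bond. The formal charges on N6 and S9 are gone, and C5 carries four different groups. The one group that differs is the substituent on C1: a trifluoromethyl group in the trifluoromethyl member, a hydrogen atom in the hydrogen member. On the left-hand side this group stands on C1, the end of the chain opposite S9, and so directly on an atom whose bonds change. On the right-hand side it stands on the same atom, the ring carbon between N6 and O8. The three fluorine atoms of the trifluoromethyl group stand on that group's own carbon, next to C1.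

The four reaction energies are computed at B3LYP-D3(BJ)/def2-SVP for the gas phase; either member's reaction energy is a difference between the separate, relaxed molecules of the two sides: right-hand side less left-hand side; which member has the lower, that is the more negative, reaction energy is said only for differences above 1.0 kcal/mol; structures are not part of the comparison: reactants and products are those of B3LYP-D3(BJ)/def2-SVP, and so are the harmonic frequencies; in the free energies the temperature is 298.15 K and each molecule is an ideal gas at 1 atm; both reactions join two molecules into one; the entropy lost with the free motion of two molecules enters only the free energy, with a plus sign.

In electronic energy the trifluoromethyl member shows a reaction energy of -35.0 kcal/mol, the hydrogen member one of -31.6 kcal/mol; the two differ by 3.4 kcal/mol, with the trifluoromethyl member the lower.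

For the reaction energy in free energy the calculation returns -17.7 kcal/mol for the trifluoromethyl member and -15.3 kcal/mol for the hydrogen member: a difference of 2.4 kcal/mol, and the trifluoromethyl member lies lower.

Subtracting the trifluoromethyl member's reaction energy from the hydrogen member's gives the energy of a formal exchange: the hydrogen member's reaction forwards, the trifluoromethyl member's backwards.

On going from electronic energy to free energy the reaction energy of the trifluoromethyl member shifts by +17.3 kcal/mol, the one of the hydrogen member by +16.3 kcal/mol; the difference reads +3.4 kcal/mol in electronic energy and +2.4 kcal/mol in free energy and so changes by 1.0 kcal/mol.

Within the class (38 counted pairs from 36 reactions), this change of the kind of energy shifts a reaction energy by 16.7 kcal/mol and the difference within a pair by 0.9 kcal/mol, median sizes; in eight pairs out of ten the difference changes by at most 1.1 kcal/mol; 31 pairs can be ranked in electronic energy, and in free energy the ranking is unchanged in 30, reversed in none and lost, as too close, in 1; that count includes this pair.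

If the pair is a new one of this class, take the difference as it stands in electronic energy and use that value in free energy: eight pairs out of ten stay within 1.1 kcal/mol; in 30 of the 31 ranked pairs the lower member stays the same; for a single reaction energy the median shift is 16.7 kcal/mol, two times the difference's 0.9 kcal/mol or more; the counts compare one setting with the other and give no verdict on the harmonic treatment.

Carried over unchanged, this pair's difference would be off by 1.0 kcal/mol, within the 1.1 kcal/mol allowed; in electronic energy as in free energy, the lower reaction energy belongs to the trifluoromethyl member.

How often such an estimate holds was counted on some computed cases of the class; for further cases it may hold less often.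

On the same geometries the more reliable ωB97M-V/def2-TZVP gives electronic reaction energies of -44.4 kcal/mol for the trifluoromethyl member and -38.7 kcal/mol for the hydrogen member.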